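`CC(C)/[C:4](=[CH:3]/[C:5](C)=[O:8])[CH3:6]>>CC(C)[C:4](/[CH:3]=[C:5](/C)[OH:8])=[CH2:6]`

`CO/[C:4]([CH3:6])=[CH:3]/[C:5](C)=[O:8]>>CO[C:4](=[CH2:6])/[CH:3]=[C:5](/C)[OH:8]`

Taken from left to right as drawn, the one reaction is a [1,5] sigmatropic shift of hydrogen from a methyl group, cis to the carbonyl group, to the oxygen of an enone or enal, giving a dienol and so is the other.

The single change between the two structures is one group: an isopropyl group in the isopropyl member, a methoxy group in the methoxy member. On the left-hand side of each reaction stands an enone: C5 bears the carbonyl oxygen O8 and a methyl group, C3 joins C5 to C4, and C4 bears the methyl carbon C6, which carries H6. On the right-hand side stands a dienol, with a hydroxyl group on C5 and a methylene end at C6. In both reactions H6-C6 breaks and H6-O8 forms. C6-C4 rises to a double bond, and so does C3-C5. C4-C3 drops to a single bond, and so does C5-O8. On each side the changed group sits directly on C4, one of the atoms whose bonds change.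

The level B3LYP-D3(BJ)/def2-SVP and electronic energy are common to the four reaction energies; reaction energies are ranked with their signs, the more negative being the lower, and not ranked at 1.0 kcal/mol or less apart; reactants and products keep their gas-phase structures, and the solvent model is applied to these in a single-point calculation; right-hand side less left-hand side, taken between the reactant and the product, each at its lowest located minimum: that is either member's reaction energy.

The reaction energies in the gas phase are 11.0 kcal/mol (the isopropyl member) and 9.4 kcal/mol (the methoxy member); the difference comes to 1.6 kcal/mol, and the lower value belongs to the methoxy member.

Taken in a conductor-like polarizable continuum model of toluene, the reaction energy is 11.7 kcal/mol in the isopropyl member's case and 10.2 kcal/mol in the methoxy member's: the methoxy member is lower in reaction energy by 1.5 kcal/mol.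

The difference, the methoxy member's reaction energy less the isopropyl member's, is itself a reaction energy: that of a formal exchange, the methoxy member's reaction run forwards and the isopropyl member's run backwards.

Between the gas phase and the conductor-like model of toluene the shifts in reaction energy are +0.7 kcal/mol for the isopropyl member, +0.8 kcal/mol for the methoxy member; the difference between the two changes by 0.1 kcal/mol, from -1.6 kcal/mol to -1.5 kcal/mol.

Within the class (75 counted pairs from 67 reactions), a reaction energy shifts by 0.3 kcal/mol in the median, a difference by 0.1 kcal/mol (sizes only); eight in ten differences change by 0.3 kcal/mol at most; a lower member can be named in the gas phase in 44 pairs: in the conductor-like model of toluene the same member is lower in 42, the other in none, and the call is too close in 2; this pair was itself counted.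

Looking ahead to the next pair of this class, take the difference in the conductor-like model of toluene to be its value in the gas phase: within 0.3 kcal/mol of that value eight times out of ten; the ranking is kept in 42 of 44 ranked pairs; the 0.1 kcal/mol of a difference compares with 0.3 kcal/mol for a reaction energy on its own: at least double; whether the continuum model is right in itself, these counts do not say.

For this pair the rule is off by 0.1 kcal/mol, a miss within the 0.3 kcal/mol that covers eight pairs in ten; and the methoxy member keeps the lower reaction energy from the gas phase to the conductor-like model of toluene.

How often such an estimate holds was counted on some computed cases of the class; for further cases it may hold less often.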